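One bond forms and two break in `CC[C@:7](CC(=O)C(F)(F)F)([CH2:6]C)[Se@:4](C)=[O:2]>>CC/[C:7](CC(=O)C(F)(F)F)=[CH:6]/C.C[Se:4][OH:2]`: H6-O2 forms, while H6-C6 and C7-Se4 break. The step drawn here, read from left to right, is a selenoxide syn elimination. Besides Se4 and C6, the carbon C7 bears two further groups: an ethyl group and a methylene group linked to a carbonyl carbon that carries the trifluoromethyl group. C6 itself belongs to a second ethyl group on C7. The hydrogen H6 leaves C6 and ends on O2, and Se4 parts from C7 while keeping O2. C6-C7 rises to a double bond in the product `C/[CH:6]=[C:7](/CC)CC(=O)C(F)(F)F`, and Se4-O2 drops to a single bond in the other product, `C[Se:4][OH:2]`. At the transition state the reacting atoms H6, C6, C7, Se4 and O2 form a ring of five atoms. How high does that saddle point stand above `CCC(CC)(CC(=O)C(F)(F)F)[Se@](C)=O`? And what becomes of the height as each further term of the energy enters?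

What follows is electronic energy at ωB97M-V/def2-TZVP on geometries from B3LYP-D3(BJ)/def2-SVP in the gas phase, with each barrier counted from the reactant at its lowest located minimum, wherever nothing else is named. On that footing the step faces a barrier that comes to 23.3 kcal/mol in electronic energy above the reactant at its lowest located minimum at ωB97M-V/def2-TZVP//B3LYP-D3(BJ)/def2-SVP in the gas phase. Zero-point energy is the first term to enter, and the step then has a barrier that comes to 19.1 kcal/mol in electronic energy with zero-point energy above the reactant at its lowest located minimum at ωB97M-V/def2-TZVP//B3LYP-D3(BJ)/def2-SVP in the gas phase. At B3LYP-D3(BJ)/def2-SVP in the gas phase, electronic energy with zero-point energy in place of electronic energy lowers the barrier, counted from the reactant at its lowest located minimum, by 4.2 kcal/mol. The enthalpy of activation is the difference in enthalpy between the saddle point and the reactant, the heat taken up at constant pressure in reaching the transition state. With the thermal terms in place, the calculation arrives at a barrier that comes to 19.4 kcal/mol in enthalpy above the reactant at its lowest located minimum at ωB97M-V/def2-TZVP//B3LYP-D3(BJ)/def2-SVP in the gas phase. At B3LYP-D3(BJ)/def2-SVP in the gas phase, enthalpy in place of electronic energy lowers the barrier, counted from the reactant at its lowest located minimum, by 3.9 kcal/mol. Free energy is the next kind, and here the step has a barrier that comes to 17.6 kcal/mol in free energy (harmonic, 1 atm) above the reactant at its lowest located minimum at ωB97M-V/def2-TZVP//B3LYP-D3(BJ)/def2-SVP in the gas phase. At B3LYP-D3(BJ)/def2-SVP in the gas phase, free energy (harmonic, 1 atm) in place of electronic energy lowers the barrier, counted from the reactant at its lowest located minimum, by 5.7 kcal/mol. The treatment of the low modes is a further choice within the free energy, and it brings a barrier that comes to 18.3 kcal/mol in free energy (low modes after Grimme, 1 atm) above the reactant at its lowest located minimum at ωB97M-V/def2-TZVP//B3LYP-D3(BJ)/def2-SVP in the gas phase. At B3LYP-D3(BJ)/def2-SVP in the gas phase, free energy (low modes after Grimme, 1 atm) in place of electronic energy lowers the barrier, counted from the reactant at its lowest located minimum, by 5.0 kcal/mol. The standard state is the remaining choice. With harmonic modes, the molar standard state brings a barrier that comes to 17.6 kcal/mol in free energy (harmonic, 1 M) above the reactant at its lowest located minimum at ωB97M-V/def2-TZVP//B3LYP-D3(BJ)/def2-SVP in the gas phase. With the low modes after Grimme, the same standard state brings a barrier that comes to 18.3 kcal/mol in free energy (low modes after Grimme, 1 M) above the reactant at its lowest located minimum at ωB97M-V/def2-TZVP//B3LYP-D3(BJ)/def2-SVP in the gas phase.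

Where does the step lead once the two products have formed? The step has a reaction energy that comes to -5.7 kcal/mol in electronic energy between the minima at the two ends of the path at ωB97M-V/def2-TZVP//B3LYP-D3(BJ)/def2-SVP in the gas phase. The path shows a reaction energy that comes to -7.8 kcal/mol in electronic energy between the minima at the two ends of the path at B3LYP-D3(BJ)/def2-SVP in the gas phase.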